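`[H]/N=[CH:8]/C.C=C(C)[C:4]#[N:3]`

On C8 sit a methyl group and the hydrogen H8, and C8 is double-bonded to an imine nitrogen that carries a hydrogen of its own. C4 is the carbon of a cyano group. It is triple-bonded to N3, and its other neighbour is an isopropenyl group. The reaction as drawn is `[H]/N=[CH:8]/C.C=C(C)[C:4]#[N:3]>>[H]/N=[C:8](C)\[N:3]=[CH:4]\C(=C)C`.

Which bonds have to change? Read from the two sides, C4-H8 and N3-C8 form, C8-H8 breaks, and C4-N3 goes from a triple bond to a double bond as drawn. The reacting atoms C8, H8, C4 and N3 make up a ring of four atoms at the transition state.

What should happen, judged from the structures alone? The forecaster judged the height of the barrier by thermal four-centred additions of unactivated bonds to triple bonds. The forecaster expected the lone pair of N3 to begin bonding to C8 because the imine nitrogen should draw electron density from C8. Positive character should then build on C4, and H8 would shift to C4 with its bonding pair. The forecaster therefore expected N3-C8 to change before C8-H8, and it pictured two stages through a single transition state. The forecaster inferred a central transition state because N3-C8 should be partly made while H8 would stand between C8 and C4.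

Now the path itself. What follows is electronic energy at B3LYP-D3(BJ)/def2-SVP in the gas phase wherever nothing else is named, with each barrier counted from the complex of the two partners, and by bond order is meant the Wiberg bond order in the IAO basis.

How do C4-H8, N3-C8 and C8-H8 stand on the climb? At 27% of the stretch of the path in which the bonds change the electronic energy at B3LYP-D3(BJ)/def2-SVP in the gas phase is 77.0 kcal/mol above the complex of the two partners, with C4-H8 at 1.50 Å (bond order 0.22), N3-C8 at 2.08 Å (0.20), C8-H8 at 1.30 Å (0.59).

Where does the transition state lie? The transition state lies at 35% of the stretch of the path in which the bonds change. The blind forecast that the transition state would be central holds: judged by how far the bond changes have come at the transition state, 48% on average (under 40% early, over 60% late), the transition state is central; the per cent of the stretch says where it lies on the way, which is another measure.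

How do the bonds at H8 and C8 compare at that point? At the transition state, C4-H8 is less advanced than C8-H8, and C8-H8 is further along than N3-C8 at the transition state.

How high is the transition state? The calculation gives a barrier of 87.2 kcal/mol in electronic energy above the complex of the two partners at ωB97M-V/def2-TZVP//B3LYP-D3(BJ)/def2-SVP in the gas phase. On the path itself the climb comes out as a barrier of 83.4 kcal/mol in electronic energy above the complex of the two partners at B3LYP-D3(BJ)/def2-SVP in the gas phase. The blind forecast of 42.0 kcal/mol for the barrier in electronic energy above the complex of the two partners at B3LYP-D3(BJ)/def2-SVP in the gas phase lies 41.4 kcal/mol under the calculated value.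

Do the bonds change together or one after the other? C8-H8 is half changed at 31% of the stretch of the path in which the bonds change, C4-H8 is half changed at 36% of that stretch, and N3-C8 is half changed at 49% of that stretch. The blind forecast that N3-C8 would change before C8-H8 along the path is one that the numbers lean against: they put C8-H8 ahead, though not by enough on every measure for a firm call.

And the shape of the path? The forecast that the path would run in two stages does not hold: the path runs in one stage.

Now C8-H8 and N3-C8 once more, with C4-H8 beside them: at 98% of the stretch of the path in which the bonds change the electronic energy at B3LYP-D3(BJ)/def2-SVP in the gas phase is 20.7 kcal/mol above the complex of the two partners, with C4-H8 at 1.11 Å (bond order 0.91), N3-C8 at 1.52 Å (0.93), C8-H8 at 2.06 Å (0.01). At 98% of that stretch the path is not yet at its end: the energy there lies 29.4 kcal/mol above the minimum at the product end of the path. The calculation finds a reaction energy in electronic energy between the minima at the two ends of the path at B3LYP-D3(BJ)/def2-SVP in the gas phase that comes to -8.7 kcal/mol.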